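`C=C[CH:8]=C.C[C:6](=O)[NH2:9]`

The labels on C6, C8 (which carries H8) and N9 mark the bonds to be made and broken in `C=C[CH:8]=C.C[C:6](=O)[NH2:9]>>C=C[C:8](=C)[C:6](C)=O.[NH3:9]`. In this step a carbon-carbon bond forms, a hydrogen-nitrogen bond forms, a carbon-hydrogen bond breaks and a carbon-nitrogen bond breaks; the steps of its class, steps that start from two molecules, taken from a public data set and computed anew, all share this pattern of bonds between the same elements. For the class it counts which bonds change and which of them share an atom, nothing else in the molecules; no member has more than 10 non-hydrogen atoms. One molecule, `C=C[CH:8]=C`, is butadiene, a chain of four carbons with two carbon-carbon double bonds. C8 is one of its two inner carbons: it is bonded to a vinyl group, to a methylene end through a double bond, and to H8. The other molecule, `C[C:6]([NH2:9])=O`, is acetamide. Its carbonyl carbon C6 bears a methyl group, a double-bonded oxygen and the nitrogen N9, and N9 carries two hydrogens besides its bond to C6. In the step C8-H8 breaks and H8 passes to N9, where the new bond N9-H8 forms. C6-N9 breaks, and the new bond C6-C8 forms between the carbonyl carbon and the inner diene carbon. At the saddle point the reacting atoms C6, C8, H8 and N9 form a ring of four atoms. In the product `C=C[C:8](=C)[C:6](C)=O`, C8 bears an acetyl group in place of H8, and C6 bears C8 in place of N9. The second product, `[NH3:9]`, is ammonia, with H8 as the third hydrogen on N9. The geometries come from B3LYP-D3(BJ)/def2-SVP; the barriers, electronic energies in the gas phase, count from the separated molecules. The barrier of this step: 77.8 kcal/mol at B3LYP/def2-SVP; 71.0 kcal/mol at B3LYP-D3(BJ)/def2-SVP; the move, -6.8 kcal/mol. Its class, 130 steps computed alike, has a median of -6.1 kcal/mol for that change, with eight of ten from -7.7 kcal/mol to -4.8 kcal/mol: this step lies inside that span. What carries over to a next step computed alike is the barrier at B3LYP/def2-SVP plus the class's median, with an allowance of 1.6 kcal/mol, as an estimate of the barrier at B3LYP-D3(BJ)/def2-SVP: in the class itself that held for eight of ten or more of the steps. Taken as it is, this step's barrier at B3LYP/def2-SVP misses the one at B3LYP-D3(BJ)/def2-SVP by 6.8 kcal/mol; with the median added it reads 71.7 kcal/mol and misses by 0.7 kcal/mol: within the allowance. This step is itself among the 130 steps counted.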